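How far along its path does the saddle point lie for `[CH3:9][OH:3].C[C:7](Cc1ccccn1)=[O:8]>>[CH2:9]=[O:3].C[C@H:7](Cc1ccccn1)[OH:8]`, and where does that stand among steps of its own kind?

Two bonds have to be made, H9-C7 and H3-O8, and two have to be broken, H9-C9 and O3-H3. The step drawn here, read from left to right, is an uncatalysed transfer of two hydrogens from an alcohol to a carbonyl group.

Let us read the left side atom by atom. The alcohol is methanol, `[CH3:9][OH:3]`. Its carbon, C9, is bonded to the oxygen O3 and carries three hydrogens, and H9 is one of those three. O3 carries the hydroxyl hydrogen H3. Nothing else sits on either atom.

The partner is the ketone `C[C:7](Cc1ccccn1)=[O:8]`. Its carbonyl carbon C7 is doubly bonded to O8 and bears two groups: a methyl group on one side and a methylene group on the other. C7 carries no hydrogen on the left side of the equation, and O8 carries none either. The methylene group links C7 to a pyridine ring, at the ring carbon next to the nitrogen. That ring has six atoms, five carbons and one nitrogen, and none of its bonds stands among those that change.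

Now take each hydrogen across. H9 leaves C9 and ends on C7: H9-C9 breaks and H9-C7 forms. H3 leaves O3 and ends on O8: O3-H3 breaks and H3-O8 forms. Both hydrogens cross in the same step, as drawn.

Next look at what remains on each side. C9 keeps its other two hydrogens, and C9-O3 rises to a double bond, which gives formaldehyde, `[CH2:9]=[O:3]`. C7-O8 drops to a single bond, which gives the secondary alcohol `C[C@H:7](Cc1ccccn1)[OH:8]`. On the right side C7 carries four different groups: the methyl group, the methylene group leading to the ring, the hydroxyl group made of O8 and the former H3, and H9 itself. It is a stereocentre, and the drawing gives it one configuration. The atoms whose bonds change are C9, O3, H3, H9, C7 and O8.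

At B3LYP-D3(BJ)/def2-SVP in the gas phase: electronic energies, counted from the complex of the two partners; a bond's progress is the share made of its change in Wiberg bond order between the path's two ends. 33.0 kcal/mol up to the saddle point, +7.6 kcal/mol from end to end of the path. At the saddle point H9-C7 measures 1.34 Å (bond order 0.45), H3-O8 measures 1.17 Å (bond order 0.46), H9-C9 measures 1.34 Å (bond order 0.47) and O3-H3 measures 1.21 Å (bond order 0.41). At the saddle point the four forming and breaking bonds have come 52% of their way on the mean; its class, 125 steps computed alike, has a median of 51%, with eight of ten from 48% to 53%: this step lies at the upper edge of that span, within a point of its end. Halved at the median of their reaction energies, +6.0 kcal/mol, these steps show a median of 50% at the saddle points of the less uphill half and of 52% in the other half: in this class the bonds have come less far at the saddle points of the less uphill steps; this step is of the more uphill half. Three classes computed alike, in the order of their median reaction energies, each with that median and with the median of how far the bonds have come at its saddle points: 78 steps of the kind a Diels-Alder reaction with an alkyne as the dienophile: -54.9 kcal/mol, 29%; 170 steps of the kind a loss of carbon dioxide from a beta-lactone ([2+2] cycloreversion to an alkene): -14.9 kcal/mol, 59%; this step's own class, 125 steps: +6.0 kcal/mol, 51%. In this step's class the bonds have come within 3 points of the class's median in eight of ten or more of the steps: so much to allow for on a next step of the class; less far the less uphill that next step is.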